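The forecaster could see the structures and which bonds change, and it had no number from any calculation. The reaction as drawn is `Cl[C:7]#[N+:8][N-:9]c1ccccc1.CCC[CH:1]=[CH2:3]>>CCC[C@@H:1]1[C:7](Cl)=[N:8][N:9](c2ccccc2)[CH2:3]1`.

The step drawn here, read from left to right, is a 1,3-dipolar cycloaddition of a nitrile imine to an alkene.

C7 carries the chlorine and N9 carries the phenyl group, with N8 between them. The alkene has a propyl group on C1, and C3 is its terminal methylene end. C7-C1 and N9-C3 form, and a five-membered ring closes.

How high should the barrier be? The forecaster reasoned that the chlorine would pull electron density from C7. It concluded that C7 would be the electrophilic end and N9 the nucleophilic end. It reasoned that the propyl group would slightly enrich C3, and that the natural pairing would put C7 on C3. It argued that the drawn pairing ran against this preference. The forecaster thought the propyl group on C1 would add a further cost next to C7. It expected both effects to raise the barrier. It judged the dipole reactive enough to keep that barrier in check.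

What should the two new bonds measure at the transition state? The forecaster expected C7-C1 to be the shorter distance. It reasoned that carbon-carbon bonding would tend to run ahead, and that the propyl group would stop C7-C1 from tightening further. It expected N9-C3 to stay longer, with the nitrogen delocalized.

Where on the path should the transition state stand? The forecaster reasoned that a strongly exothermic step would reach it with both new bonds still long. It concluded that the transition state would be early.

Now the height of the climb. Unless something else is named, barriers are counted from the separated molecules and given in electronic energy, in the gas phase, at ωB97M-V/def2-TZVP//B3LYP-D3(BJ)/def2-SVP. For this step the calculation gives a barrier of 3.7 kcal/mol in electronic energy above the separated molecules at ωB97M-V/def2-TZVP//B3LYP-D3(BJ)/def2-SVP in the gas phase. The blind forecast of 14.0 kcal/mol for the barrier in electronic energy above the separated molecules at ωB97M-V/def2-TZVP//B3LYP-D3(BJ)/def2-SVP in the gas phase lies 10.3 kcal/mol over the calculated value. Across the whole step the calculation has a reaction energy that comes to -77.4 kcal/mol in electronic energy between the separate, relaxed molecules of the two sides at ωB97M-V/def2-TZVP//B3LYP-D3(BJ)/def2-SVP in the gas phase.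

Next, the geometry of the saddle point. The optimised structure has C7-C1 measuring 2.40 Å at the transition state. The forecast of 2.25 Å for C7-C1 is 0.15 Å shorter than the calculated value and counts as a hit. At the nitrogen end the structure has N9-C3 measuring 2.55 Å. The forecast of 2.55 Å for N9-C3 is exactly the calculated value and counts as a hit. The two bonds then settle at C7-C1 measuring 1.52 Å at the product end of the path and N9-C3 measuring 1.47 Å.

What form does the path take? The path runs in two stages through a single transition state, with no minimum between them.

How far have the bonds come at the saddle point? By bond order is meant the Wiberg bond order in the IAO basis, by charge the IAO charge, at B3LYP-D3(BJ)/def2-SVP. The bond order of C7-C1 at the transition state, 0.19, and that of N9-C3, 0.15, are about the same. The bonds of the starting molecules appear in the same structure with a C7-N8 bond order of 2.01 at the transition state, a C1-C3 bond order of 1.75 and an N8-N9 bond order of 1.42. The pair of new bonds has a synchronicity of 0.89 at the transition state. C7-C1 has covered 19% of the way to its product bond order at the transition state, and N9-C3 has covered 15% of the way to its product bond order. On average the two forming bonds stand at 17% of their change in bond order. The blind forecast that the transition state would be early holds: the transition state is early.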